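`C/[CH:9]=[S+:1]/[O-:5].FC(F)(F)[C:7]#[CH:3]>>C[C@H:9]1[S:1][O:5][CH:3]=[C:7]1C(F)(F)F`

`C/[CH:9]=[S+:1]/[O-:5].CC(C)(C)[C:7]#[CH:3]>>CC(C)(C)[C:7]1=[CH:3][O:5][S:1][C@@H:9]1C`

The two reactions drawn here belong to one class: read from left to right, each is a 1,3-dipolar cycloaddition of a sulfine (a thiocarbonyl oxide) to an alkyne.

What stays the same in the trifluoromethyl member and the tert-butyl member is the sulfine and the set of reacting atoms. The sulfine carries a methyl group and a hydrogen on C9; C9 is doubly bonded to S1, and S1 holds O5, with a formal positive charge on S1 and a formal negative charge on O5. The alkyne partner is terminal: C3 bears a hydrogen, and a triple bond joins it to C7. In both reactions two bonds form, C9-C7 and O5-C3, and no bond breaks as drawn. C9-S1 drops to a single bond, and C7-C3 is drawn as a double bond on the product side. The one group that is changed sits directly on C7, an atom that receives a new bond: a trifluoromethyl group, a carbon with three fluorines, in the trifluoromethyl member, and a tert-butyl group, a carbon with three methyl groups, in the tert-butyl member. Each product is a neutral five-membered ring of S1, O5, C3, C7 and C9, in which S1 is singly bonded to C9 and to O5. The ring bears the methyl group and a hydrogen on C9, now a stereocentre, and the changed group on the alkene carbon C7.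

A gap is called only where it is larger than 1.0 kcal/mol; the zero of both barriers is the separated molecules; the barriers are given in electronic energy, all of them at B3LYP-D3(BJ)/def2-SVP; one set of geometries, from the gas phase, serves both media.

In the gas phase one finds a barrier of 5.8 kcal/mol for the trifluoromethyl member and of 15.1 kcal/mol for the tert-butyl member: the two lie 9.3 kcal/mol apart, and the trifluoromethyl member has the lower barrier.

In a conductor-like polarizable continuum model of acetonitrile the calculation gives 9.3 kcal/mol for the trifluoromethyl member and 18.3 kcal/mol for the tert-butyl member; the trifluoromethyl member's is the lower by 9.0 kcal/mol.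

The barriers move by +3.5 kcal/mol for the trifluoromethyl member and by +3.2 kcal/mol for the tert-butyl member between the gas phase and the conductor-like model of acetonitrile: the gap (the tert-butyl member's barrier less the trifluoromethyl member's) goes from +9.3 kcal/mol to +9.0 kcal/mol and so moves by 0.3 kcal/mol.

Over 562 counted pairs, made of 457 reactions of this class, a gap moves by 0.4 kcal/mol in the median where a barrier moves by 3.0 kcal/mol (sizes alone), and by 1.0 kcal/mol or less in eight pairs of ten; among the 276 pairs with a called gap in the gas phase the order is the same in the conductor-like model of acetonitrile for 221, the other way round for 1 and too close to call for 54; the count takes in this pair too.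

If a further pair of this class is in question, the gap in the gas phase carries over to the conductor-like model of acetonitrile as it is, within 1.0 kcal/mol in eight cases of ten; a single barrier is another matter: its median move, 3.0 kcal/mol, is at least twice the gap's, 0.4 kcal/mol; none of these numbers says how accurate the continuum model is.

This pair's own move of the gap, 0.3 kcal/mol, lies within the 1.0 kcal/mol that covers eight cases of ten; and the order stands: the lower barrier is the trifluoromethyl member's in the gas phase and in the conductor-like model of acetonitrile.

How often such an estimate holds was counted on some computed cases of the class; for further cases it may hold less often.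

The def2-SVP basis is too small for the bonds of oxidised sulfur. B3LYP-D3(BJ)/def2-SVP puts the gas-phase barriers too low: on the same geometries ωB97M-V/def2-TZVP gives 16.3 kcal/mol for the trifluoromethyl member and 25.9 kcal/mol for the tert-butyl member.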